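The forecaster could see the structures of the step, the bonds that change, the level and the medium, and it could see no number of the calculation. The reaction before it is `C[Se@@:7](=[O:5])[C:8]1(C)CCCCC[CH2:1]1>>C[Se:7][OH:5].C[C:8]1=[CH:1]CCCCC1`. As drawn, from left to right, this step is a selenoxide syn elimination.

What do the structures say? Se7 carries a methyl group and the oxygen O5. C8 is a ring carbon with a methyl group of its own, and C1 is the ring neighbour that holds H1. The carbon ring of `C[Se@@:7](=[O:5])[C:8]1(C)CCCCC[CH2:1]1` has seven members. In the drawing H1-O5 forms, H1-C1 breaks and C8-Se7 breaks. C1-C8 rises to a double bond, and Se7-O5 drops to a single bond. The two products are `C[Se]O`, which holds selenium, oxygen and H1, and the ring alkene `CC1=CCCCCC1`.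

How high should the barrier be? The forecaster reasoned that the carbon-selenium bond should be long and weak. The forecaster argued that the selenium-oxygen bond should be highly polarized and that its oxygen should be strongly basic. The forecaster thought that selenium should readily accept the lower oxidation state of the product. The forecaster assumed that the tertiary carbon C8 should weaken the breaking bond further and that the trisubstituted alkene should help as well. The forecaster concluded that the elimination should be facile and put one figure on its barrier.

Where should the hydrogen stand at the saddle point? The forecaster pictured H1 somewhere between C1 and O5. The forecaster expected H1 to stand nearer O5 than C1 because the oxygen should be a strong acceptor and H1-C1 should be considerably stretched. The forecaster guessed one length for each of these two bonds.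

How far along the path should the saddle point lie? The forecaster reasoned that the making and the breaking of bonds should both be substantially advanced and roughly balanced. That should place the transition state in the central region of the path, neither like the reactant nor like the product.

Now the calculation. What does the step cost from end to end, and how high is the climb? Energies are given in electronic energy at ωB97M-V/def2-TZVP//B3LYP-D3(BJ)/def2-SVP in the gas phase and a barrier is counted from the reactant at its lowest located minimum, unless something else is named. Between the two sides the calculation finds a 0.2 kcal/mol reaction energy at ωB97M-V/def2-TZVP//B3LYP-D3(BJ)/def2-SVP in the gas phase, in electronic energy, between the separate, relaxed molecules of the two sides. One set of structures, the saddle point and the minima on both sides as optimised at B3LYP-D3(BJ)/def2-SVP, gives a barrier in electronic energy above the reactant at its lowest located minimum in the gas phase of 17.4 kcal/mol at B3LYP-D3(BJ)/def2-SVP, 19.4 kcal/mol at B3LYP/6-31G(d), 20.0 kcal/mol at B3LYP-D3(BJ)/def2-TZVP, 20.1 kcal/mol at PBE0-D3(BJ)/def2-SVP and 27.2 kcal/mol at ωB97M-V/def2-TZVP. The blind forecast of 17.0 kcal/mol for the barrier in electronic energy above the reactant at its lowest located minimum at ωB97M-V/def2-TZVP//B3LYP-D3(BJ)/def2-SVP in the gas phase came out 10.2 kcal/mol too low.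

Where does the hydrogen stand? The path opens with H1-C1 at 1.10 Å at the reactant end of the path. The saddle point has H1-C1 at 1.24 Å at the transition state. The forecast of 1.35 Å for H1-C1 came out 0.11 Å too long.

The oxygen side comes next. The path closes with H1-O5 at 0.98 Å at the product end of the path. The optimised saddle point holds H1-O5 at 1.40 Å at the transition state. The forecast of 1.25 Å for H1-O5 came out 0.15 Å too short.

What happens to the bond to selenium? It opens with C8-Se7 at 2.05 Å at the reactant end of the path, and the saddle point has C8-Se7 at 2.63 Å at the transition state. The four atoms around the two leaving groups stand at an angle H1-C1-C8-Se7 of -6° at the transition state.

Where has the charge gone at the saddle point? The charges are IAO charges and the bond orders are of Wiberg's kind, in the IAO basis, at B3LYP-D3(BJ)/def2-SVP. The selenium atom appears as Se7 with a charge of 1.05 e at the reactant end of the path, then as Se7 with a charge of 0.64 e at the transition state. For the oxygen the calculation has O5 with a charge of -0.88 e at the reactant end of the path, then O5 with a charge of -0.74 e at the transition state. The migrating atom starts as H1 with a charge of 0.11 e at the reactant end of the path and stands then as H1 with a charge of 0.21 e at the transition state.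

How far has each bond come? The saddle point carries H1-O5 with a bond order of 0.31, H1-C1 with a bond order of 0.58 and C8-Se7 with a bond order of 0.38. Between the two ring carbons stands C1-C8 with a bond order of 1.26. The bond order of H1-C1 at the transition state, 0.58, is larger than that of C8-Se7, 0.38. H1-O5 has covered 38% of the way to its product bond order at the transition state. H1-C1 has covered 40% of the way to its product bond order. At the transition state, H1-C1 and H1-O5 are about equally far along. C8-Se7 has covered 52% of the way to its product bond order at the transition state. On average the three forming and breaking bonds stand at 43% of their change in bond order. The blind forecast that the transition state would be central holds: the saddle point is central.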